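`CC(C)C[C@@:2]1(C)[CH:4]=[CH:1][CH2:8][S:7]1(=O)=O>>CC(C)C/[C:2](C)=[CH:4]/[CH:1]=[CH2:8].O=[S:7]=O`

`C[C@:2]1(c2ccncc2)[CH:4]=[CH:1][CH2:8][S:7]1(=O)=O>>C/[C:2](c1ccncc1)=[CH:4]\[CH:1]=[CH2:8].O=[S:7]=O`

The two reactions drawn here belong to one class: read from left to right, each is a cheletropic loss of sulfur dioxide from a 3-sulfolene to a diene.

The two reactants differ in a single group: the isobutyl member carries an isobutyl group where the 4-pyridyl member carries a 4-pyridyl group, attached through the ring carbon para to the pyridine nitrogen. Each reactant is a five-membered ring of four carbon atoms and one sulfur atom, and the sulfur bears two oxygen atoms. Going round the ring, S7 is bonded to C2, C2 to C4, C4 to C1 by a double bond, C1 to C8, and C8 back to S7. Besides S7 and C4, C2 holds a methyl group and the group that varies; C8 is a methylene carbon. In both reactions C2-S7 and C8-S7 break, so S7 leaves with its two oxygen atoms. C2-C4 rises to a double bond, as does C1-C8, and C4-C1 drops to a single bond. The varied group thus sits directly on C2, an atom that loses a bond. The products are sulfur dioxide and an open-chain diene running C2, C4, C1, C8, with a terminal methylene at C8 and the methyl group and the varied group on C2.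

The level and the medium stay the same throughout: B3LYP-D3(BJ)/def2-SVP, in the gas phase; the two barriers have the same kind of zero: the reactant at its lowest located minimum; both kinds of energy rest on the geometries computed at B3LYP-D3(BJ)/def2-SVP, and the harmonic frequencies are computed there too; which barrier is the lower is said only for gaps over 1.0 kcal/mol; 298.15 K and 1 atm, ideal gas, are the conditions of the free energies.

The barriers in electronic energy are 22.5 kcal/mol for the isobutyl member and 18.1 kcal/mol for the 4-pyridyl member: the 4-pyridyl member has the lower barrier, by 4.4 kcal/mol.

For the isobutyl member the barrier in free energy is 19.4 kcal/mol, for the 4-pyridyl member it is 15.5 kcal/mol; the 4-pyridyl member's is the lower by 3.9 kcal/mol.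

From electronic energy to free energy the isobutyl member's barrier moves by -3.1 kcal/mol and the 4-pyridyl member's by -2.6 kcal/mol; taken as the 4-pyridyl member's barrier less the isobutyl member's, the gap is -4.4 kcal/mol in electronic energy and -3.9 kcal/mol in free energy, a move of 0.5 kcal/mol.

Taking the counted pairs of the class together, 397 pairs of 293 reactions, a gap moves by 0.4 kcal/mol in the median where a barrier moves by 2.5 kcal/mol (sizes alone), and by 1.2 kcal/mol or less in eight pairs of ten; 225 of the pairs have a gap that is called in electronic energy: in free energy the order is kept in 179 of these, turned round in none and too close to call in 46; this pair is one of those counted.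

When a further pair of the class is taken up, carry the gap over from electronic energy to free energy unchanged and allow 1.2 kcal/mol, which covers eight cases of ten; a single barrier is another matter: its median move, 2.5 kcal/mol, is at least twice the gap's, 0.4 kcal/mol; how true the harmonic treatment is lies outside these numbers.

This pair's own move of the gap, 0.5 kcal/mol, lies within the 1.2 kcal/mol that covers eight cases of ten; the 4-pyridyl member has the lower barrier in electronic energy and in free energy alike: the order holds.

How often such an estimate holds was counted on some computed cases of the class; for further cases it may hold less often.

Outside that comparison, on the same geometries, the more reliable ωB97M-V/def2-TZVP gives electronic barriers of 36.0 kcal/mol for the isobutyl member and 32.6 kcal/mol for the 4-pyridyl member.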